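A: At the transition state of this step, which new bond is the shorter? `c1(OCCCCCN(C)C[C:5]#[CH:8])ccc2C(=O)CCc2c1.C1CC([N:6]=[N+:2]=[N-:4])CCC1>>N(C[c:5]1[cH:8][n:6](C2CCCCC2)[n:2][n:4]1)(CCCCCOc1cc2c(cc1)C(CC2)=O)C`

B: Read the drawing before anything else. What sits on the reacting atoms?

A: In the substrate, C5 and C8 are the alkyne carbons. C8 is the terminal one and bears the hydrogen; C5 bears a methylene group joined to a tertiary amine nitrogen. That nitrogen also carries a methyl group and a five-carbon chain, and the chain reaches an aryl ether oxygen on the bicyclic ketone. In the cyclohexyl azide, N6 bears the cyclohexyl ring, N2 is the central nitrogen with the formal plus charge, and N4 is the terminal nitrogen with the formal minus charge.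

B: Does the ketone take part?

A: The ketone and the ether oxygen carry no labels, and no bond to them changes as drawn. The reaction is a cycloaddition of an azide to a terminal alkyne that gives the 1,4-triazole.

B: Which bonds does the drawing make, and which does it break?

A: C8-N6 forms, and C5-N4 forms. No bond is drawn as breaking. In the product, C8-C5, N6-N2 and N2-N4 stand in the new ring.

B: The two ends differ. C8 has a hydrogen and N6 a cyclohexyl ring, while C5 has a methylene group and N4 bears no group. Does that show in the lengths at the saddle point?

A: C8-N6 in the transition structure, 2.13 Å, and C5-N4, 2.14 Å, are about the same.

B: Lengths are one measure. What is the other?

A: Here, charges and Wiberg bond orders are those of GFN2-xTB. The saddle point shows a bond order of 0.26 for C8-N6 at the saddle and a bond order of 0.27 for C5-N4.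

B: And the bonds that the reactants bring into the ring?

A: The same structure has a bond order of 2.58 for C8-C5 in the transition state, a bond order of 1.49 for N6-N2 and a bond order of 2.05 for N2-N4.

B: Which partner gives electrons?

A: The substrate has given up electron density at the transition state, and the cyclohexyl azide has taken up electron density at the saddle point.

B: What is the barrier?

A: Note that the zero is the two partners' complex, with gas-phase electronic energy. The origin of both energies and geometries is a neural network potential, OrbMol v2. The potential was fitted to ωB97M-V/def2-TZVPD. Energies and geometries both include a correction from a small network trained on related steps at the potential's target DFT level. The calculation gives the step a 23.4 kcal/mol barrier. The barrier starts from one conformer and arrangement of the partners, and a lower one may exist.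

B: And where does the step finish?

A: For the whole step the calculation finds a reaction energy that comes to -72.4 kcal/mol from start to end of the path.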